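`COC(OC)[C:8](/[CH:4]=[CH:2]\[CH:6]=[CH2:9])=[O:3]`

Which bonds, C9-O3 among them, have to be made and broken in `COC(OC)[C:8](/[CH:4]=[CH:2]\[CH:6]=[CH2:9])=[O:3]>>COC(OC)[C:8]1=[CH:4][CH:2]=[CH:6][CH2:9][O:3]1`, and how high is the barrier of the step?

The step drawn here, read from left to right, is a 6 pi electrocyclic ring closure.

One bond forms, C9-O3, and no bond breaks outright; the other five changes are changes of bond order along the chain that links these two atoms. The reactant is an open-chain conjugated ketone. O3 is its carbonyl oxygen, doubly bonded to C8 and bonded to no other atom. C8 stands at one end of a chain of five carbons, and besides O3 and C4 it bears a dimethoxymethyl group, a carbon with two methoxy groups and one hydrogen. This group is the one substituent on the chain. From C8 the chain runs to C4, which is doubly bonded to C2, and this double bond is drawn with C8 and C6 cis. A single bond then joins C2 to C6, and C6 is doubly bonded to C9, the terminal methylene at the other end of the chain. C4, C2 and C6 each bear one hydrogen, and C9 bears two.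

C8-O3 drops to a single bond, C4-C8 rises to a double bond, C2-C4 drops to a single bond, C6-C2 rises to a double bond, and C9-C6 drops to a single bond. What is new in the product is a six-membered ring of five carbons and one oxygen, closed by C9-O3: O3 now bears two carbons, and C9 is a ring methylene.

Barriers from the reactant at its lowest located minimum, in electronic energy, in the gas phase, on geometries optimised at B3LYP-D3(BJ)/def2-SVP. This step's barrier is 21.2 kcal/mol at B3LYP-D3(BJ)/def2-SVP and 22.0 kcal/mol at B3LYP-D3(BJ)/def2-TZVP: it moves by +0.8 kcal/mol. Eight of ten of the 171 steps of its class computed alike show a move between +0.1 kcal/mol and +1.0 kcal/mol, with a median of +0.6 kcal/mol: this step lies inside that span. For a next step of this class computed alike: add the class's median to the barrier at B3LYP-D3(BJ)/def2-SVP and allow for 0.5 kcal/mol: so near the sum came to the barrier at B3LYP-D3(BJ)/def2-TZVP in eight of ten or more of these steps. Held against this step: the sum, 21.8 kcal/mol, lies 0.2 kcal/mol from the barrier at B3LYP-D3(BJ)/def2-TZVP, 22.0 kcal/mol: inside the allowance.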